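B: How far has the new bond come at the saddle point of this step, and how high is that saddle point?

A: Start from the drawing: `C[C:9]([C-:2](C#N)[N+:6](c1cccc(C(F)(F)F)c1)=[CH2:4])=[O:3]>>C[C:9]1=[C:2](C#N)[N:6](c2cccc(C(F)(F)F)c2)[CH2:4][O:3]1`.

A: As drawn, from left to right, this step is a ring closure of an acyl azomethine ylide to a 4-oxazoline.

B: What sits on the reacting atoms?

A: C2 bears the formal negative charge and carries the cyano group. It is joined to the carbonyl carbon C9, which holds a methyl group and O3. N6 bears the formal positive charge and an aryl ring with a trifluoromethyl group, and it is double-bonded to the methylene end C4. The chain runs O3, C9, C2, N6, C4, with O3 and C4 as its two ends.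

B: Which bonds change in the drawing?

A: C4-O3 forms, and it is the one new bond; nothing breaks. N6-C4 drops to a single bond, C9-O3 drops to a single bond, and C2-C9 rises to a double bond. The product holds a five-membered ring with one oxygen and one nitrogen, and its drawing carries no formal charges.

B: When O3 reaches for C4, how much have the other three bonds moved? And what happens to the charges on those two atoms?

A: The charges are IAO charges and the bond orders are of Wiberg's kind, in the IAO basis, at B3LYP-D3(BJ)/def2-SVP. The optimised structure has C4-O3 measuring 2.09 Å at the transition state. Next on the path comes C4-O3 measuring 1.44 Å at the product end of the path. At the saddle point the calculation has a C4-O3 bond order of 0.34 at the transition state, beside an N6-C4 bond order of 1.43. The remaining pair stands at a C2-C9 bond order of 1.31 and a C9-O3 bond order of 1.49. C4-O3 has made 29% of its change in bond order. This is an early transition state.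

B: And the two ends of the chain?

A: C4 carries -0.19 e on C4 at the reactant end of the path and -0.04 e on C4 at the transition state. O3 carries -0.47 e on O3 at the reactant end of the path and -0.44 e on O3 at the transition state.

B: How high is the saddle point, then?

A: Here the level is ωB97M-V/def2-TZVP//B3LYP-D3(BJ)/def2-SVP in the gas phase, energies are told in free energy (harmonic, 1 atm) and a barrier is measured from the minimum at the reactant end of the path, save where something else is named. The climb comes out as a barrier that comes to 5.4 kcal/mol in free energy (harmonic, 1 atm) above the minimum at the reactant end of the path at ωB97M-V/def2-TZVP//B3LYP-D3(BJ)/def2-SVP in the gas phase.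

B: Where does the step end?

A: With the ring closed, the calculation arrives at a reaction energy that comes to -12.6 kcal/mol in free energy (harmonic, 1 atm) between the minima at the two ends of the path at ωB97M-V/def2-TZVP//B3LYP-D3(BJ)/def2-SVP in the gas phase.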